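I start with what is drawn. One partner is `C=C[C:5]#[N+:3][O-:6]`: C5 carries a vinyl group and is joined to N3, which bears the oxide oxygen O6. The other is `[CH2:7]=[C:1](Cl)C(=O)OC`: C1 carries a chlorine and a methyl ester group, and C7 is a plain methylene end. The product is `C=C[C:5]1=[N:3][O:6][C@@:1](Cl)(C(=O)OC)[CH2:7]1`. C5-C7 forms. O6-C1 forms. So a five-membered ring closes, with chlorine and ester both on the carbon next to the ring oxygen.

What would one expect before any number? The forecaster reasoned that the ester group on the alkene should bring the barrier down against a plain alkene. It reasoned that the vinyl group should steady the dipole and push the barrier up again. The forecaster thought that the two groups on C1 would add a further cost. For the reaction energy, the forecaster argued that trading two pi bonds for two sigma bonds in a stable heterocycle should release a lot of energy, and it thought that the two groups on C1 would take some of that back.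

Now I need a convention: energies are given in electronic energy at ωB97M-V/def2-TZVP//B3LYP-D3(BJ)/def2-SVP in the gas phase, unless something else is named, and a barrier is counted from the separated molecules. For the saddle point with the ester carbonyl group s-cis to the reacting double bond, the calculation gives a 10.6 kcal/mol barrier in electronic energy above the separated molecules at ωB97M-V/def2-TZVP//B3LYP-D3(BJ)/def2-SVP in the gas phase. On the height: the blind forecast of 11.0 kcal/mol for the barrier in electronic energy above the separated molecules at ωB97M-V/def2-TZVP//B3LYP-D3(BJ)/def2-SVP in the gas phase lies 0.4 kcal/mol over the calculated value and counts as a hit. The product side comes out as a -51.2 kcal/mol reaction energy in electronic energy between the separate, relaxed molecules of the two sides at ωB97M-V/def2-TZVP//B3LYP-D3(BJ)/def2-SVP in the gas phase. The blind forecast of -44.0 kcal/mol for the reaction energy in electronic energy between the separate, relaxed molecules of the two sides at ωB97M-V/def2-TZVP//B3LYP-D3(BJ)/def2-SVP in the gas phase lies 7.2 kcal/mol over the calculated value.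

Next I move the zero. The two partners form a complex on the way in, and from it I find a 15.5 kcal/mol barrier in electronic energy above the complex of the two partners at ωB97M-V/def2-TZVP//B3LYP-D3(BJ)/def2-SVP in the gas phase. At the geometry's own level, counted from the complex of the two partners the barrier in electronic energy at B3LYP-D3(BJ)/def2-SVP in the gas phase is 6.6 kcal/mol higher than counted from the separated molecules. The depth of the complex is no sharp number here: in a double-zeta basis close partners borrow each other's basis functions, and that lowers both the complex and the transition state by a few kcal/mol against the separated molecules.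

Then I keep the geometries and change the level: with the saddle point and the minima on both sides kept as optimised at B3LYP-D3(BJ)/def2-SVP, the barrier in electronic energy above the separated molecules in the gas phase comes to 5.2 kcal/mol at B3LYP-D3(BJ)/def2-SVP, 11.1 kcal/mol at M06-2X/6-311+G(d,p), 7.6 kcal/mol at PBE0-D3(BJ)/def2-TZVP, 11.1 kcal/mol at ωB97X-D/6-311+G(d,p) and 10.6 kcal/mol at ωB97M-V/def2-TZVP. I take the shifts one at a time. Set against B3LYP-D3(BJ)/def2-SVP, PBE0-D3(BJ)/def2-TZVP//B3LYP-D3(BJ)/def2-SVP raises the barrier, counted from the separated molecules, by 2.4 kcal/mol, both in electronic energy in the gas phase. Set against B3LYP-D3(BJ)/def2-SVP, M06-2X/6-311+G(d,p)//B3LYP-D3(BJ)/def2-SVP raises the barrier, counted from the separated molecules, by 5.9 kcal/mol, both in electronic energy in the gas phase. Set against B3LYP-D3(BJ)/def2-SVP, ωB97X-D/6-311+G(d,p)//B3LYP-D3(BJ)/def2-SVP raises the barrier, counted from the separated molecules, by 5.9 kcal/mol, both in electronic energy in the gas phase.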